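`[CH:5]#[N+:8][S-:1].c1cc([C:9]2=[CH:3]CCC2)co1`

The bonds to be made are C5-C3 and S1-C9, and the reaction as drawn is `[CH:5]#[N+:8][S-:1].c1cc([C:9]2=[CH:3]CCC2)co1>>c1cc([C@:9]23CCC[C@H:3]2[CH:5]=[N:8][S:1]3)co1`. No bond is drawn as breaking outright: C5-N8 is a triple bond on the left and a double bond on the right, and C3-C9 drops to a single bond. In `[CH:5]#[N+:8][S-:1]` the chain runs from C5, which bears the one hydrogen, through N8, with its formal positive charge, to S1, with its formal negative charge. The alkene `c1cc([C:9]2=[CH:3]CCC2)co1` is a five-membered carbocycle with a furan ring as its substituent. That substituent stands on C9, and C3 bears one hydrogen. The product `c1cc([C@:9]23CCC[C@H:3]2[CH:5]=[N:8][S:1]3)co1` holds a new five-membered ring, fused to the carbocycle. Its ring atoms are S1, N8, C5, C3 and C9, and neither formal charge remains. In the product C9 holds S1, C3, the furan ring and a ring methylene group, and C3 keeps its hydrogen. C5 keeps its hydrogen and its double bond goes to N8, which is also joined to S1.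

The step drawn here, read from left to right, is a 1,3-dipolar cycloaddition of a nitrile sulfide to an alkene.

In the drawing C5 is joined to C3 and S1 to C9, so both ends of the nitrile sulfide are bound to the two alkene carbons. The drawing leaves three matters open: the height of the barrier, the place of the transition state on the path, and the order of the two new bonds.

Unless something else is named, an energy here is an electronic energy at B3LYP-D3(BJ)/def2-SVP in the gas phase, and a barrier is counted from the complex of the two partners. Bond orders are Wiberg bond orders in the IAO basis and charges are IAO charges. The pairs to look at are C5 with C3 and S1 with C9. 2% into the stretch of the path in which the bonds change, the electronic energy at B3LYP-D3(BJ)/def2-SVP in the gas phase stands at 7.5 kcal/mol above the complex of the two partners; C5-C3 is 2.53 Å long (bond order 0.07), S1-C9 is 3.23 Å long (0.05).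

How high does the path climb? The calculation gives a 10.8 kcal/mol barrier in electronic energy above the complex of the two partners at B3LYP-D3(BJ)/def2-SVP in the gas phase. Beside it stands a 15.7 kcal/mol barrier in electronic energy above the complex of the two partners at ωB97M-V/def2-TZVP//B3LYP-D3(BJ)/def2-SVP in the gas phase. Where on the path does that transition state lie? The transition state lies at 20% of the stretch of the path in which the bonds change. How far have the bond changes come there? Judged by how far the bond changes have come at the transition state, 24% on average (under 40% early, over 60% late), the transition state is early; the per cent of the stretch says where it lies on the way, which is another measure.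

Do C5-C3 and S1-C9 change together or one after the other? Along the path S1-C9 lags behind C5-C3. C5-C3 reaches half of its change at 29% of the stretch of the path in which the bonds change, and S1-C9 reaches half of its change at 51% of that stretch. The path runs in one stage.

The two bonds C5-C3 and S1-C9 are the ones to read once more. 75% into the stretch of the path in which the bonds change, the electronic energy at B3LYP-D3(BJ)/def2-SVP in the gas phase stands at 17.1 kcal/mol below the complex of the two partners; C5-C3 is 1.54 Å long (bond order 0.95), S1-C9 is 2.48 Å long (0.63). The point at 75% of that stretch is not the path's end: its energy stands 19.3 kcal/mol above the minimum at the product end of the path. The step carries a reaction energy in electronic energy between the minima at the two ends of the path at B3LYP-D3(BJ)/def2-SVP in the gas phase that comes to -36.4 kcal/mol. On the same geometries the more reliable ωB97M-V/def2-TZVP gives this step a reaction energy of -45.1 kcal/mol.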